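Start at the reactant end of the path, where nothing new is bonded yet and every atom sits in its own molecule as drawn. The reaction as drawn is `COC(=O)[CH-:7][N+:1](=O)[O-].CO/[CH:6]=[CH:8]/[N+:5](=O)[O-]>>COC(=O)[C@@H:7]([N+:1](=O)[O-])[C@@H:6](OC)[CH:8]=[N+:5]([O-])[O-]`. In the first molecule C7 carries the formal negative charge, and it also bears one hydrogen, the ester group and a nitro group through N1. In the second molecule C6 and C8 share a double bond: C6 bears a methoxy group and a hydrogen, C8 bears a hydrogen and a second nitro group through N5. On the right of the arrow the two have become one molecule. C7 keeps its hydrogen, its ester group and its nitro group and is now bonded to C6, and C6 keeps its methoxy group. C8 is doubly bonded to N5, and N5 carries two negatively charged oxygens beside its positive charge. C7 and C6 each carry four different groups on the right.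

The step drawn here, read from left to right, is a conjugate addition to a nitroalkene.

One bond forms, C7-C6. C6-C8 drops to a single bond, C8-N5 rises to a double bond, and the double bond from N5 to oxygen drops to a single bond. As drawn, the negative charge has moved from C7 to the oxygens on N5. For anyone planning this step, the open matters are where the pass lies and what it costs.

Throughout, the level is B3LYP-D3(BJ)/ma-def2-SVP (with p functions on hydrogen) in a conductor-like polarizable continuum model of dimethyl sulfoxide and the energies are given in electronic energy, unless something else is named; a barrier is counted from the complex of the two partners; the geometries were optimised in that medium too. For the bonds, bond orders are Wiberg bond orders in the IAO basis. Along the path the bonds change in one stage.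

Watch C7 and C6 in the calculation: 1% into the stretch of the path in which the bonds change, the electronic energy at B3LYP-D3(BJ)/ma-def2-SVP (with p functions on hydrogen) in a conductor-like polarizable continuum model of dimethyl sulfoxide stands at 3.4 kcal/mol above the complex of the two partners; C7-C6 is 2.65 Å long (bond order 0.06). Where along the stretch does C7-C6 reach the middle of its change? C7-C6 is half changed at 63% of the stretch of the path in which the bonds change. Where does the transition state lie? The transition state lies at 65% of that stretch. How far has the bond change come by then? Judged by how far the bond change has come at the transition state, 53% (under 40% early, over 60% late), the transition state is central; the per cent of the stretch says where it lies on the way, which is another measure.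

What does that pass cost? The calculation arrives at a barrier in electronic energy above the complex of the two partners at B3LYP-D3(BJ)/ma-def2-SVP (with p functions on hydrogen) in a conductor-like polarizable continuum model of dimethyl sulfoxide that comes to 11.7 kcal/mol. Beside it stands a barrier in electronic energy above the complex of the two partners at ωB97M-V/def2-TZVP//B3LYP-D3(BJ)/ma-def2-SVP (with p functions on hydrogen) in a conductor-like polarizable continuum model of dimethyl sulfoxide that comes to 13.7 kcal/mol.

Turn to C7-C6 again: 74% into the stretch of the path in which the bonds change, the electronic energy at B3LYP-D3(BJ)/ma-def2-SVP (with p functions on hydrogen) in a conductor-like polarizable continuum model of dimethyl sulfoxide stands at 11.0 kcal/mol above the complex of the two partners; C7-C6 is 1.91 Å long (bond order 0.59).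

The point at 74% of that stretch is not the path's end: its energy stands 6.2 kcal/mol above the minimum at the product end of the path. The whole step comes with a reaction energy in electronic energy between the minima at the two ends of the path at B3LYP-D3(BJ)/ma-def2-SVP (with p functions on hydrogen) in a conductor-like polarizable continuum model of dimethyl sulfoxide that comes to 4.8 kcal/mol.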